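In `Fc1ccc(C[N+:1]([B-:4](F)(F)[CH2:3][CH:8]=[CH2:5])=[CH2:9])cc1>>Fc1ccc(C[N:1]([B:4](F)F)[CH2:9][CH2:5][CH:8]=[CH2:3])cc1` the bonds to be made and broken are C5-C9, which forms, and C3-B4, which breaks. As drawn, from left to right, this step is a transfer of the allyl group from boron to the imine carbon within the adduct of an allylborane with an imine, over a ring of six, giving an aminoborane. The reactant is one molecule in which N1 carries a formal positive charge and B4 a formal negative charge, and these two atoms are bonded to each other. N1 also bears the para-fluorobenzyl group and a double bond to C9, a methylene carbon. B4 also bears two fluorines and C3, the methylene carbon by which the allyl group is attached. C3 is joined to C8, a carbon with one hydrogen, and C8 is joined by a double bond to C5, the methylene end of the allyl group. In the step C5-C8 drops to a single bond, C8-C3 rises to a double bond, and N1-C9 drops to a single bond. At the saddle point the ring of the reacting atoms, N1, C9, C5, C8, C3 and B4, is a boat. The product carries no formal charges. Its N1 has three single bonds, to the benzyl carbon, to C9 and to B4, and its B4 has three neighbours, N1 and the two fluorines. From N1 runs a chain of four carbons, C9, C5, C8 and C3, which ends in a methylene group doubly bonded to C8. The geometries are those optimised in the gas phase, and a solvent model enters by single-point energies on them; each barrier stands above the reactant at its lowest located minimum; the level is B3LYP-D3(BJ)/def2-SVP throughout, and the kind of energy is electronic. In the gas phase this step's barrier is 10.2 kcal/mol; in a conductor-like polarizable continuum model of toluene it is 11.9 kcal/mol: a change of +1.7 kcal/mol. Among the steps counted for the class, 192 in all, the shifts centre on a median of +1.1 kcal/mol, with eight of ten inside +0.6 kcal/mol to +1.8 kcal/mol; this step is one of the counted; it lies within that span. As for a further step of this class, to get the barrier in the conductor-like model of toluene, add 1.1 kcal/mol to the one in the gas phase; the margin that goes with the estimate is 0.7 kcal/mol, the span's greatest distance from the median; that margin is on the change of medium alone; with 0.7 kcal/mol of margin on 1.1 kcal/mol, eight cases of ten share the sign of the shift, while its size runs from +0.6 kcal/mol to +1.8 kcal/mol: which way is settled, how far is not. Worked through for this step, 10.2 kcal/mol plus 1.1 kcal/mol equals 11.3 kcal/mol, beside 11.9 kcal/mol computed in the conductor-like model of toluene, so that 0.6 kcal/mol lies between the two, inside the margin; had nothing been added, 1.7 kcal/mol would lie between the two.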